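Read the drawing at its reacting atoms: `C1C[N:5](CC1)[C@]12C[C@@H]([C@H]([C@@H](c3ccccc3)C1)[C@@H](C2)c1ccccc1)O.C[CH2:8][Br:6]>>c1c(cccc1)[C@@H]1[C@H]2[C@@H](O)C[C@@](C1)(C[C@H]2c1ccccc1)[N+:5]1([CH2:8]C)CCCC1.[Br-:6]`. N5 is the ring nitrogen of a pyrrolidine, and its third bond goes to a carbon of the bicyclic skeleton that bears no hydrogen. The other three neighbours of that carbon are methylene groups. The hydroxyl group and the two phenyl groups stand elsewhere on the skeleton. C8 is the methylene carbon of the bromoethane, and it bears a methyl group and Br6. In the product, N5-C8 is a new bond, N5 carries a positive charge, and C8-Br6 is lost, which gives bromide.

The change drawn is a displacement of halide from an alkyl halide by a tertiary amine.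

How high is the saddle point of this step? Does one number answer that, or does the answer change with the kind of energy and with the place from which the count is made?

The height needs a convention: barriers start from the separated molecules, in gas-phase electronic energy, where nothing else is named. The source of energies and geometries is OrbMol v2 (a neural network potential). For this step the computation shows a barrier of 26.1 kcal/mol, in electronic energy, above the separate molecules. The path was traced from a single initial conformer.

What happens to that figure when the kind of energy changes? The treatment of low modes after Grimme gives each vibration an entropy between that of a harmonic oscillator and that of a free rotor, nearer the rotor the softer the vibration, while zero-point energy and enthalpy stay harmonic. In free energy (low modes after Grimme, at 298 K and 1 atm), the barrier from the isolated molecules stands 14.9 kcal/mol higher than in electronic energy. The same saddle point then stands at a barrier of 41.0 kcal/mol, in free energy, above the separated molecules.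

From where is the count made? The left side of the drawing holds two molecules, so the count has a second possible zero. Counting from the complex of the two partners instead of the isolated molecules puts 6.1 kcal/mol on the electronic barrier. Counted that way, this step has a barrier of 32.2 kcal/mol, in electronic energy, above the complex of the two partners. The free-energy figure on that count is a barrier of 34.5 kcal/mol, in free energy, above the two partners' complex. The potential imitates ωB97M-V/def2-TZVPD.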